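`C=CC[N+:2](=[CH2:7])[O-:8].C1CC1[CH:4]=[CH2:3]`

I begin with what is drawn. One molecule is `C=CC[N+:2](=[CH2:7])[O-:8]`. Its N2 carries an allyl group, a methylene end, C7, and an oxygen, O8. The other molecule is a monosubstituted alkene with a terminal carbon, C3, and a substituted carbon, C4. In the cyclopropyl member that alkene is `[CH2:3]=[CH:4]C1CC1`. In the methoxycarbonyl member it is `C=CC(=O)OC`.

Now the bonds. C7-C4 forms. O8-C3 forms. C7-N2 drops to a single bond, and C4-C3 drops to a single bond. The product ring holds N2, C7, C4, C3 and O8, five atoms in all. I fix the position of the change: the varied group sits directly on C4, an atom that gains a bond. The allyl group stays where it is, on N2, some way from the change.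

The forecaster thought that the electronic character of the group on C4 would govern the barrier. The forecaster reasoned that the ester would lower the empty orbital of the alkene and polarize the double bond. It reasoned that the cyclopropyl group would be a mild donor and would perturb that orbital only weakly. The forecaster expected the methoxycarbonyl member to have the lower barrier. It guessed a definite size for the gap that would separate the two barriers.

Barriers are counted from the separated molecules; unless something else is named they are given in electronic energy, in the gas phase, at ωB97M-V/def2-TZVP//B3LYP-D3(BJ)/def2-SVP. The blind forecast that the methoxycarbonyl member would have the lower barrier holds: the barrier in electronic energy above the separated molecules at ωB97M-V/def2-TZVP//B3LYP-D3(BJ)/def2-SVP in the gas phase for the cyclopropyl member, 14.3 kcal/mol, is higher than that for the methoxycarbonyl member, 4.3 kcal/mol. Concerning the gap, the blind forecast of 4.0 kcal/mol for the gap by which the methoxycarbonyl member would lie below the other, both barriers taken in electronic energy above the separated molecules at ωB97M-V/def2-TZVP//B3LYP-D3(BJ)/def2-SVP in the gas phase, came out 6.0 kcal/mol too small. For the change on C4, the barrier in electronic energy above the separated molecules at ωB97M-V/def2-TZVP//B3LYP-D3(BJ)/def2-SVP in the gas phase of the methoxycarbonyl member lies 10.0 kcal/mol below that of the cyclopropyl member.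

I turn to the transition states, one member beside the other. In the cyclopropyl member the reacting atoms form a ring of five atoms, endo. In the methoxycarbonyl member they form a ring of five atoms too, endo and s-cis. Bond orders are Wiberg bond orders in the IAO basis, at B3LYP-D3(BJ)/def2-SVP.

How far has each forming bond come? I take C7-C4 now, the bond that ends on the substituted carbon. The share of its change in bond order that C7-C4 has made at the transition state of the methoxycarbonyl member, 35%, is smaller than that at the transition state of the cyclopropyl member, 42%. Then I take O8-C3, at the other alkene carbon. The share of its change in bond order that O8-C3 has made at the transition state of the methoxycarbonyl member, 46%, is larger than that at the transition state of the cyclopropyl member, 38%. I commit to reading the pair as a pair now: the mean share of their change in bond order that the two forming bonds have made at the transition state of the cyclopropyl member, 40%, and that at the transition state of the methoxycarbonyl member, 40%, are about the same. I look inside the cyclopropyl member alone. C7-C4 and O8-C3 are about equally far along at the transition state of the cyclopropyl member.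

How evenly do the two bonds change? The synchronicity at the transition state of the cyclopropyl member, 0.94, is larger than that at the transition state of the methoxycarbonyl member, 0.87. Where on the path does the saddle point stand? The transition state is central in both members.

Where does the step end? The reaction energy in electronic energy between the separate, relaxed molecules of the two sides at ωB97M-V/def2-TZVP//B3LYP-D3(BJ)/def2-SVP in the gas phase for the cyclopropyl member, -33.3 kcal/mol, is higher than that for the methoxycarbonyl member, -34.8 kcal/mol.

I close with the barriers from the method that made the geometries: the barrier in electronic energy above the separated molecules at B3LYP-D3(BJ)/def2-SVP in the gas phase for the cyclopropyl member, 9.1 kcal/mol, is higher than that for the methoxycarbonyl member, -1.3 kcal/mol.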